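The cyclopropyl member: `C[C:7]([CH3:6])=[CH:5]/[CH:3]=[N:4]/C1CC1>>C[C:7](=[CH2:6])/[CH:5]=[CH:3]\[NH:4]C1CC1`. The 4-cyanophenyl member: `C[C:7]([CH3:6])=[CH:5]/[CH:3]=[N:4]/c1ccc(C#N)cc1>>C[C:7](=[CH2:6])/[CH:5]=[CH:3]\[NH:4]c1ccc(C#N)cc1`.

One class holds both reactions shown: taken from left to right as drawn, either one is a [1,5] sigmatropic shift of hydrogen from a methyl group, cis to the imine carbon and facing the lone pair of nitrogen, to the nitrogen of a 1-azadiene, giving a dienamine.

Both reactions involve the same five labelled heavy atoms, N4, C3, C5, C7 and C6, and the same named hydrogen, H6. On the left-hand side of each stands an azadiene: N4 is doubly bonded to C3, C3 singly to C5, C5 doubly to C7, and C7 singly to C6, a methyl carbon that carries H6. On the right-hand side stands a dienamine, with the former H6 on N4 and C6 as a methylene end. The bond H6-N4 is new on that side, and the bond H6-C6 is gone. C6-C7 and C5-C3 are drawn double there, C7-C5 and C3-N4 single. These changes are the same in the cyclopropyl member and the 4-cyanophenyl member. The one group that is changed is the group on N4. In the cyclopropyl member it is a three-membered carbon ring; in the 4-cyanophenyl member it is a benzene ring with a cyano group on the ring carbon opposite the point of attachment. On both sides of each reaction, one ring carbon of the group is bonded directly to N4, an atom whose bonds change. The cyano group stands further off, on the far side of the benzene ring.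

For both members the reaction energy is taken between the reactant and the product, each at its lowest located minimum, right-hand side less left-hand side; lower means further towards the negative; at 1.0 kcal/mol or less apart, two reaction energies are too close to call; at neither level is a structure relaxed again: reactants and products stand as optimised at B3LYP-D3(BJ)/def2-SVP; the reaction energies compared are electronic ones, for the gas phase.

For the reaction energy at B3LYP-D3(BJ)/def2-SVP the calculation returns 6.0 kcal/mol for the cyclopropyl member and 1.0 kcal/mol for the 4-cyanophenyl member; the difference comes to 5.0 kcal/mol, and the lower value belongs to the 4-cyanophenyl member.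

The cyclopropyl member has a reaction energy of 6.5 kcal/mol at B3LYP-D3(BJ)/def2-TZVP, the 4-cyanophenyl member one of 1.3 kcal/mol: the 4-cyanophenyl member is lower in reaction energy by 5.2 kcal/mol.

The difference, the 4-cyanophenyl member's reaction energy less the cyclopropyl member's, is itself a reaction energy: that of a formal exchange, the 4-cyanophenyl member's reaction run forwards and the cyclopropyl member's run backwards.

On going from B3LYP-D3(BJ)/def2-SVP to B3LYP-D3(BJ)/def2-TZVP the reaction energy of the cyclopropyl member shifts by +0.5 kcal/mol, the one of the 4-cyanophenyl member by +0.3 kcal/mol; that takes the difference from -5.0 kcal/mol to -5.2 kcal/mol: a change of 0.2 kcal/mol.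

The count for this class covers 57 pairs built from 46 reactions: a pair's difference changes by a median of 0.2 kcal/mol, against 0.3 kcal/mol for a reaction energy alone, both as sizes; in eight pairs out of ten the change is 0.8 kcal/mol or less; for the 50 pairs that can be ranked at B3LYP-D3(BJ)/def2-SVP, the ranking at B3LYP-D3(BJ)/def2-TZVP is the same in 46, reversed in none and too close to call in 4; that count includes this pair.

If a further pair from the class is to be judged, take the difference as it stands at B3LYP-D3(BJ)/def2-SVP and use that value at B3LYP-D3(BJ)/def2-TZVP: eight pairs out of ten stay within 0.8 kcal/mol; in 46 of the 50 ranked pairs the lower member stays the same; the 0.2 kcal/mol of a difference compares with 0.3 kcal/mol for a reaction energy on its own: larger, though not double; whether either level is right in itself, these counts do not say.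

The rule, applied to this pair, misses by 0.2 kcal/mol, within the 0.8 kcal/mol allowed; the ranking is the same both times: the 4-cyanophenyl member lies lower at B3LYP-D3(BJ)/def2-SVP and at B3LYP-D3(BJ)/def2-TZVP.

How often such an estimate holds was counted on some computed cases of the class; for further cases it may hold less often.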